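The bonds to be made and broken in `CN1[CH2:4][CH:8]=[C:1](c2cccc(Cl)c2)[CH2:9]1>>Cn1[cH:4][cH:8][c:1](-c2cccc(Cl)c2)[cH:9]1.[H][H]` are three: H4-H9 forms, H4-C4 breaks and C9-H9 breaks. The reactant, `CN1[CH2:4][CH:8]=[C:1](c2cccc(Cl)c2)[CH2:9]1`, is a five-membered ring of one nitrogen and four carbons; the nitrogen carries a methyl group and is joined to C4 and C9. C4 and C9 are the two methylene carbons of the ring, and each gives up one hydrogen: H4 from C4, H9 from C9. The two hydrogens leave as one molecule, `[H][H]`. C8 keeps its one hydrogen. C1 has none and carries the chlorophenyl group, which stands on C1 in the product as well.

Losing these hydrogens leaves C4 and C9 each one bond short, and the carbon skeleton has to make that good. Read round the ring of the reactant from C4: C4-C8 is single, C8-C1 is double, C1-C9 is single. The product is `Cn1[cH:4][cH:8][c:1](-c2cccc(Cl)c2)[cH:9]1`, a pyrrole. Here the pattern is reversed: C4-C8 rises to a double bond, C1-C9 rises to a double bond, and C8-C1 drops to a single bond. The one ring double bond of the reactant has become two, and the ring stays five-membered. The bonds from nitrogen to C4 and C9 stay in place, and nothing changes within the methyl or chlorophenyl group. This one step joins the reactant to both products across a single saddle point. How high is that saddle point?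

Energies are electronic, at B3LYP-D3(BJ)/def2-SVP; the barrier is counted from the minimum at the reactant end of the path; each number in a solvent rests on single points at the gas-phase geometries and is set against the gas phase; 0.5 kcal/mol or less counts as about the same. For this step the calculation finds a barrier of 45.7 kcal/mol in the gas phase. The conductor-like model lowers the barrier by 1.2 kcal/mol in acetonitrile and lowers it by 0.7 kcal/mol in toluene. C8 and C1 lie between C4 and C9 on the far side of the ring from nitrogen. SMD lowers the barrier by 1.0 kcal/mol in acetonitrile and lowers it by 0.3 kcal/mol in toluene: the second counts as about the same as in the gas phase. The conductor-like model and SMD lie within 0.5 kcal/mol of each other in the barrier, for each solvent. By charge is meant the IAO charge. The named atoms are the ring carbons C4, C8, C1 and C9 and the hydrogens H4 and H9; at them H4-H9 forms, H4-C4 and C9-H9 break, C4-C8 and C1-C9 rise to double bonds, and C8-C1 drops to a single bond. The named atoms bear 0.21 e less charge, whatever its sign, at the transition state than at the reactant end of the path. Take 100 steps computed alike whose named atoms bear over 0.10 e less charge, signs aside, at the transition state: acetonitrile in the conductor-like model lowers the barrier in 31 of them, leaves it about the same in 36 and raises it in 33; this step is among the 31 with the lower barrier; in SMD acetonitrile lowers this step's barrier.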